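The bonds to be made and broken can be read off the drawn reaction, `C1[C:4](C(O[C@]1(C)COc1nn(c(c1)C(O)=O)C)=O)=[CH2:9].F[C:3](F)F>>F[C:3](F)(F)[CH2:9][C:4]1C[C@@](C)(COc2nn(c(c2)C(=O)O)C)OC1=O`. C9-C3 forms, joining the methylene carbon C9 of the substrate to the radical carbon C3 of the trifluoromethyl radical. C9-C4 falls to a single bond.

The drawing shows an attack of a carbon radical on the methylene end of an alkene that bears a carbonyl group.

Which groups stand on the reacting atoms? C3 bears three fluorine atoms. C9 bears two hydrogen atoms. C4 is a ring atom, bonded to the carbonyl carbon of the ring ester group and to a ring methylene carbon. The ring itself has five members, one of them oxygen. In the product the unpaired electron stands on C4, next to that carbonyl carbon.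

How far apart are C9 and C3 in the transition structure, and how far has C9-C4 stretched there? The optimised structure shows C9-C3 of length 2.49 Å at the saddle, and C9-C4 measuring 1.33 Å at the transition state.

What do the two other pictures show for these bonds? The substrate side has C9-C4 of length 1.32 Å at the path's start. The product has C9-C4 of length 1.48 Å at the end of the path, and C9-C3 measuring 1.52 Å at the product end of the path.

What is the barrier, and how much energy separates the two sides? For the energies, the measure is gas-phase free energy (low modes after Grimme, at 298 K and 1 atm), from the two partners' complex. Both energies and geometries rest on a neural network potential named OrbMol v2. The computation gives a barrier that comes to 2.5 kcal/mol. For the whole step it gives a reaction energy of -39.2 kcal/mol between the path's two minima. The barrier starts from one conformer and arrangement of the partners, and a lower one may exist. The potential was built to copy ωB97M-V with def2-TZVPD.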